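`C/[C:9](N)=[C:1](N)\[CH:5]=[CH:4]/N`

Bonds C9-C4, C1-C9, C1-C5 and C5-C4 have to be made, broken or changed in order in `C/[C:9](N)=[C:1](N)\[CH:5]=[CH:4]/N>>C[C:9]1(N)[CH:4](N)[CH:5]=[C:1]1N`: what happens to each of them, and where does the barrier of this step stand among the barriers of its like in two kinds of calculation? The bonds that change in this step: a carbon-carbon bond forms, a carbon-carbon single bond becomes a double bond and two carbon-carbon double bonds become single bonds; the members of its class, steps that start from one molecule, drawn from a public data set and recomputed here, share this pattern. The class takes in which changing bonds share an atom and leaves out all else in a structure; in size the members go up to 10 non-hydrogen atoms.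

The reactant is an open-chain conjugated diene, its four chain carbons running C9, C1, C5, C4, with the double bonds C1-C9 and C5-C4 joined by the single bond C1-C5. C9 bears a methyl group and an amino group, C1 an amino group, C5 one hydrogen, and C4 one hydrogen and an amino group. The two chain ends, C9 and C4, are the atoms that bond to each other: C9-C4 forms as a new carbon-carbon single bond. C1-C9 drops to a single bond, C5-C4 drops to a single bond, and C1-C5 rises to a double bond. The product is a cyclobutene, a ring of four carbons closed by the new bond, with C1-C5 as its ring double bond and with C9 and C4 now saturated ring carbons.

The geometries come from B3LYP-D3(BJ)/def2-SVP; the barriers, electronic energies in the gas phase, count from the minimum at the reactant end of the path. Between B3LYP-D3(BJ)/def2-SVP and ωB97M-V/def2-TZVP this step's barrier moves by +2.2 kcal/mol: from 42.3 kcal/mol to 44.5 kcal/mol. For that change the class's median is +1.2 kcal/mol over 388 steps computed alike; eight of ten lie between -0.1 kcal/mol and +2.5 kcal/mol; this step lies inside that span. The class's median move, +1.2 kcal/mol, is smaller than the allowance: on a next step of this class computed alike it is the allowance that counts: 1.3 kcal/mol around the barrier at B3LYP-D3(BJ)/def2-SVP with the median added, as in eight of ten or more of these steps. Left as it stands, this step's 42.3 kcal/mol at B3LYP-D3(BJ)/def2-SVP lies 2.2 kcal/mol from its barrier at ωB97M-V/def2-TZVP; once the median is added the distance is 1.0 kcal/mol (the sum: 43.5 kcal/mol): within the allowance. This step belongs to the 388 steps counted.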